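What bonds change when these two molecules meet, and what does each reacting atom carry?

Start with the drawing and the groups on the reacting atoms: `C[N-:8][N+:3]#[C:4]C(F)(F)F.CC(=O)[C:5]#[CH:2]>>CC(=O)[c:5]1[c:4](C(F)(F)F)[n:3][n:8](C)[cH:2]1`. As drawn, from left to right, this step is a 1,3-dipolar cycloaddition of a nitrile imine to an alkyne.

The left-hand molecule, `C[N-:8][N+:3]#[C:4]C(F)(F)F`, is a chain of C4, N3 and N8. C4 carries a trifluoromethyl group and is joined to N3 by a triple bond. N3 holds the formal positive charge. N8 holds the formal negative charge and carries a methyl group. The other molecule, `[CH:2]#[C:5]C(C)=O`, has its triple bond between C5 and C2. C5 carries an acetyl group, whose carbonyl carbon stands directly on C5, and C2, the terminal carbon, carries one hydrogen.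

The ends of the chain are C4 and N8; the ends of the alkyne are C5 and C2. Two new bonds form. C4-C5 joins the carbon bearing the trifluoromethyl group to the carbon bearing the acetyl group, and N8-C2 joins the nitrogen bearing the methyl group to the carbon bearing the hydrogen. C4-N3 and C5-C2, each drawn triple on the left, stand as ring bonds on the right. At the saddle point the reacting atoms form a ring of five atoms.

The product, `CC(=O)[c:5]1[cH:2][n:8](C)[n:3][c:4]1C(F)(F)F`, has a new five-membered ring of three carbons and two neighbouring nitrogens, and the formal charges of N3 and N8 are gone. Each group stays on the atom that carried it, and C2 keeps its hydrogen.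

Both barriers are electronic energies in the gas phase, counted from the complex of the two partners, on geometries from B3LYP-D3(BJ)/def2-SVP. From the separated molecules this step's barrier at B3LYP-D3(BJ)/def2-SVP reads 0.7 kcal/mol; they first bind to a complex 8.8 kcal/mol below them, and from that complex the barriers here are counted. The depth of the complex is no sharp number here: in a double-zeta basis close partners borrow each other's basis functions, and that lowers both the complex and the transition state by a few kcal/mol against the separated molecules. From B3LYP-D3(BJ)/def2-SVP to B3LYP-D3(BJ)/def2-TZVP this step's barrier goes from 9.5 kcal/mol to 10.0 kcal/mol: by +0.5 kcal/mol. That move has a median of +0.8 kcal/mol in its class (153 steps computed alike) and runs from 0.0 kcal/mol to +1.3 kcal/mol in eight of ten: this step lies inside that span. The barrier at B3LYP-D3(BJ)/def2-SVP with the class's median added came within 0.8 kcal/mol of the barrier at B3LYP-D3(BJ)/def2-TZVP in eight of ten or more of these steps: allow for as much on a next step of the class. For this step the sum is 10.3 kcal/mol and the barrier at B3LYP-D3(BJ)/def2-TZVP 10.0 kcal/mol: 0.3 kcal/mol apart, within the allowance; with nothing added the two barriers lie 0.5 kcal/mol apart; this step is itself among the 153 steps counted.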